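`C[C:8](=[CH2:7])[C:5](F)=[CH2:3].Fc1cccc([CH:9]=[O:6])c1`

A methyl group sits on C8 and a fluorine on C5, the two inner carbons of the diene, while C3 and C7 are bare methylene ends. In the aldehyde, C9 carries one hydrogen and a phenyl ring with a fluorine meta to it, and O6 is doubly bonded to C9. The reaction as drawn is `C[C:8](=[CH2:7])[C:5](F)=[CH2:3].Fc1cccc([CH:9]=[O:6])c1>>C[C:8]1=[C:5](F)[CH2:3][O:6][C@H:9](c2cccc(F)c2)[CH2:7]1`. As drawn, from left to right, this step is a hetero-Diels-Alder reaction of a diene with a heterodienophile.

What changes on paper? Two bonds form, C7-C9 and C3-O6, and they close a six-membered ring. C8-C5 rises to a double bond, while C7-C8, C5-C3 and C9-O6 each drop to a single bond.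

How high should the climb be, and how much energy should come back? The forecaster reasoned that a carbonyl group without strong activation or acid would be a poor partner. It thought the carbonyl pi bond hard to disrupt. The frontier orbitals of the two molecules were expected to be poorly matched. The aryl group should offer only modest help, and the ring fluorine should trim the barrier slightly. The forecaster judged the diene roughly average in reactivity. The forecaster concluded that the barrier would stay high. The forecaster reasoned that exchanging pi bonds for sigma bonds and closing a ring should release energy. It thought a carbon-oxygen single bond would give back less than the all-carbon case. The reaction was expected to run moderately downhill.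

So how high is the saddle point? Here the level is ωB97M-V/def2-TZVP//B3LYP-D3(BJ)/def2-SVP in the gas phase, energies are told in electronic energy and a barrier is measured from the separated molecules, save where something else is named. The step then carries a barrier that comes to 26.1 kcal/mol in electronic energy above the separated molecules at ωB97M-V/def2-TZVP//B3LYP-D3(BJ)/def2-SVP in the gas phase. The blind forecast of 31.0 kcal/mol for the barrier in electronic energy above the separated molecules at ωB97M-V/def2-TZVP//B3LYP-D3(BJ)/def2-SVP in the gas phase was 4.9 kcal/mol too high.

What does the kind of energy do to that figure? Zero-point energy comes next, with a barrier that comes to 27.3 kcal/mol in electronic energy with zero-point energy above the separated molecules at ωB97M-V/def2-TZVP//B3LYP-D3(BJ)/def2-SVP in the gas phase. The enthalpy of activation is the enthalpy of the saddle point minus that of the starting molecules, with zero-point and thermal energy included. The calculation arrives here at a barrier that comes to 26.8 kcal/mol in enthalpy above the separated molecules at ωB97M-V/def2-TZVP//B3LYP-D3(BJ)/def2-SVP in the gas phase. The step in free energy brings a barrier that comes to 40.3 kcal/mol in free energy (harmonic, 1 atm) above the separated molecules at ωB97M-V/def2-TZVP//B3LYP-D3(BJ)/def2-SVP in the gas phase. The treatment of the low modes gives a barrier that comes to 41.4 kcal/mol in free energy (low modes after Grimme, 1 atm) above the separated molecules at ωB97M-V/def2-TZVP//B3LYP-D3(BJ)/def2-SVP in the gas phase. The standard state is the last choice, and it gives a barrier that comes to 38.4 kcal/mol in free energy (harmonic, 1 M) above the separated molecules at ωB97M-V/def2-TZVP//B3LYP-D3(BJ)/def2-SVP in the gas phase, or, with the low modes treated as above, a barrier that comes to 39.5 kcal/mol in free energy (low modes after Grimme, 1 M) above the separated molecules at ωB97M-V/def2-TZVP//B3LYP-D3(BJ)/def2-SVP in the gas phase.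

From where is the climb counted? A second starting point gives a barrier that comes to 29.7 kcal/mol in electronic energy above the complex of the two partners at ωB97M-V/def2-TZVP//B3LYP-D3(BJ)/def2-SVP in the gas phase. In free energy it gives a barrier that comes to 32.8 kcal/mol in free energy (harmonic, 1 atm) above the complex of the two partners at ωB97M-V/def2-TZVP//B3LYP-D3(BJ)/def2-SVP in the gas phase. Counted from the complex of the two partners the barrier in electronic energy at B3LYP-D3(BJ)/def2-SVP in the gas phase is 5.1 kcal/mol higher than counted from the separated molecules. The depth of the complex is no sharp number here: in a double-zeta basis close partners borrow each other's basis functions, and that lowers both the complex and the transition state by a few kcal/mol against the separated molecules.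

Where does the step lead? The path ends with a reaction energy of -19.2 kcal/mol in electronic energy between the minima at the two ends of the path at ωB97M-V/def2-TZVP//B3LYP-D3(BJ)/def2-SVP in the gas phase. The same path also carries a reaction energy of -16.8 kcal/mol in electronic energy between the minima at the two ends of the path at B3LYP-D3(BJ)/def2-SVP in the gas phase. The two sides have a reaction energy of -24.0 kcal/mol in electronic energy between the separate, relaxed molecules of the two sides at ωB97M-V/def2-TZVP//B3LYP-D3(BJ)/def2-SVP in the gas phase. The blind forecast of -18.0 kcal/mol for the reaction energy in electronic energy between the separate, relaxed molecules of the two sides at ωB97M-V/def2-TZVP//B3LYP-D3(BJ)/def2-SVP in the gas phase was 6.0 kcal/mol too high.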